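`[CH2:4]=[S+:2][O-:5].C[C:9]#[C:1]C(F)(F)F`

Five atoms make up the ring in which the bonds change: C4, S2, O5, C1 and C9. What has to be known first is what each of them does. The trifluoromethyl member shows the shared scheme, `[CH2:4]=[S+:2][O-:5].C[C:9]#[C:1]C(F)(F)F>>C[C:9]1=[C:1](C(F)(F)F)[O:5][S:2][CH2:4]1`. In `[CH2:4]=[S+:2][O-:5]`, S2 stands between C4 and O5, and these two ends meet the two carbons of the triple bond. C4-C9 forms and O5-C1 forms, and these two new bonds close the ring. C4-S2 drops to a single bond, and C9-C1 ends as a double bond.

What differs from member to member? The partner `C=[S+][O-]` stays the same, and C9 carries its methyl group throughout. The variation sits on C1, directly on a reacting atom. Two members put an open-chain carbon bearing fluorine there: trifluoromethyl in `CC#CC(F)(F)F` and difluoromethyl in `CC#CC(F)F`. The other four put a six-membered ring there: 2-pyridyl in `CC#Cc1ccccn1`, with the ring nitrogen beside the point of attachment, then 3,5-difluorophenyl in `CC#Cc1cc(F)cc(F)c1`, 3-cyanophenyl in `CC#Cc1cccc(C#N)c1` and 4-cyanophenyl in `CC#Cc1ccc(C#N)cc1`.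

How high is the climb for each? Any height needs a convention first: barriers are counted from the complex of the two partners; unless something else is named they are given in electronic energy, in the gas phase, at ωB97M-V/def2-TZVP//B3LYP-D3(BJ)/def2-SVP. Starting with the open-chain pair, the barrier in electronic energy above the complex of the two partners at ωB97M-V/def2-TZVP//B3LYP-D3(BJ)/def2-SVP in the gas phase for the trifluoromethyl member, 25.2 kcal/mol, and that for the difluoromethyl member, 26.1 kcal/mol, are about the same. Among the ring-bearing members, the barrier in electronic energy above the complex of the two partners at ωB97M-V/def2-TZVP//B3LYP-D3(BJ)/def2-SVP in the gas phase for the 2-pyridyl member, 27.0 kcal/mol, and that for the 3,5-difluorophenyl member, 27.4 kcal/mol, are about the same. For the two cyano members, the barrier in electronic energy above the complex of the two partners at ωB97M-V/def2-TZVP//B3LYP-D3(BJ)/def2-SVP in the gas phase for the 3-cyanophenyl member, 27.3 kcal/mol, and that for the 4-cyanophenyl member, 27.3 kcal/mol, are about the same. Across all six, the calculation finds a range of 2.2 kcal/mol between the lowest and the highest value of the barrier in electronic energy above the complex of the two partners at ωB97M-V/def2-TZVP//B3LYP-D3(BJ)/def2-SVP in the gas phase in the series.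

What else changes from member to member? Any talk of how far bonds have come needs its terms fixed: charges are IAO charges and bond orders are Wiberg bond orders in the IAO basis, at B3LYP-D3(BJ)/def2-SVP. As for the place on the path, the transition state is early in all six members. The new bond C4-C9 comes next: in rising order of the length of C4-C9 at the transition state: the 3,5-difluorophenyl member, 2.05 Å, and the 4-cyanophenyl member, 2.05 Å, and the 3-cyanophenyl member, 2.06 Å, and the 2-pyridyl member, 2.07 Å, about the same; the difluoromethyl member, 2.19 Å; the trifluoromethyl member, 2.25 Å.

Does this distance go along with the barrier?

Among the six members, in every pair that differs in both, the lower barrier in electronic energy above the complex of the two partners at ωB97M-V/def2-TZVP//B3LYP-D3(BJ)/def2-SVP in the gas phase goes with the longer C4-C9 distance at the transition state.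

The other new bond is O5-C1. The open-chain pair has an O5-C1 distance of 2.14 Å at the transition state of the trifluoromethyl member and an O5-C1 distance of 2.20 Å at the transition state of the difluoromethyl member. The optimised structures of two ring-bearing members have an O5-C1 distance of 2.49 Å at the transition state of the 2-pyridyl member and an O5-C1 distance of 2.52 Å at the transition state of the 3-cyanophenyl member. The remaining two have an O5-C1 distance of 2.55 Å at the transition state of the 3,5-difluorophenyl member and an O5-C1 distance of 2.58 Å at the transition state of the 4-cyanophenyl member.

Does this second distance go along with the barrier?

Among the six members, in every pair that differs in both, the lower barrier in electronic energy above the complex of the two partners at ωB97M-V/def2-TZVP//B3LYP-D3(BJ)/def2-SVP in the gas phase goes with the shorter O5-C1 distance at the transition state.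

The two new bonds can also be set side by side within one member. C4-C9 is further along than O5-C1 at the transition state of the 2-pyridyl member, and C4-C9 is further along than O5-C1 at the transition state of the 4-cyanophenyl member. Likewise, at the transition state of the 3,5-difluorophenyl member, O5-C1 is less advanced than C4-C9, and at the transition state of the 3-cyanophenyl member, O5-C1 is less advanced than C4-C9.

One question remains, on the path from end to end. The ring closure comes with a reaction energy for the trifluoromethyl member of -48.4 kcal/mol in electronic energy between the minima at the two ends of the path at ωB97M-V/def2-TZVP//B3LYP-D3(BJ)/def2-SVP in the gas phase. Beside it stands a reaction energy for the difluoromethyl member of -46.9 kcal/mol in electronic energy between the minima at the two ends of the path at ωB97M-V/def2-TZVP//B3LYP-D3(BJ)/def2-SVP in the gas phase. The ring-bearing members begin with a reaction energy for the 2-pyridyl member of -47.7 kcal/mol in electronic energy between the minima at the two ends of the path at ωB97M-V/def2-TZVP//B3LYP-D3(BJ)/def2-SVP in the gas phase. Then comes a reaction energy for the 3,5-difluorophenyl member of -45.5 kcal/mol in electronic energy between the minima at the two ends of the path at ωB97M-V/def2-TZVP//B3LYP-D3(BJ)/def2-SVP in the gas phase. The calculation adds a reaction energy for the 3-cyanophenyl member of -45.2 kcal/mol in electronic energy between the minima at the two ends of the path at ωB97M-V/def2-TZVP//B3LYP-D3(BJ)/def2-SVP in the gas phase. Beside that stands a reaction energy for the 4-cyanophenyl member of -45.1 kcal/mol in electronic energy between the minima at the two ends of the path at ωB97M-V/def2-TZVP//B3LYP-D3(BJ)/def2-SVP in the gas phase.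

Does the reaction energy go along with the barrier?

Among the six members, in every pair that differs in both, the lower barrier in electronic energy above the complex of the two partners at ωB97M-V/def2-TZVP//B3LYP-D3(BJ)/def2-SVP in the gas phase goes with the lower reaction energy between the minima at the two ends of the path; in one further pair the barrier differs though the reaction energy does not.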